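`C/[C:7](CC#N)=[S+:2]\[O-:8].N#C[C:5]#[C:6]C#N>>C[C@:7]1(CC#N)[S:2][O:8][C:6](C#N)=[C:5]1C#N`

`C/[C:7](c1c(F)c(F)c(F)c(F)c1F)=[S+:2]\[O-:8].N#C[C:5]#[C:6]C#N>>C[C@@:7]1(c2c(F)c(F)c(F)c(F)c2F)[S:2][O:8][C:6](C#N)=[C:5]1C#N`

Each of the two reactions drawn here, read from left to right, is a 1,3-dipolar cycloaddition of a sulfine (a thiocarbonyl oxide) to an alkyne.

Same in both: the alkyne partner and the three-atom unit C7, S2, O8 of the sulfine. In that unit C7 is double-bonded to S2, S2 carries the formal plus charge, and O8, bonded to S2, carries the formal minus charge. C7 also has a methyl group in both members. The alkyne has the triple bond C5-C6, with one cyano group on C5 and one on C6.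

Two new bonds form in both the cyanomethyl member and the pentafluorophenyl member: C7-C5 and O8-C6. Nothing is drawn as breaking outright. C7-S2 drops to a single bond, and C5-C6, drawn triple on the left, is drawn double on the right.

The one group changed is the remaining substituent on C7, so it sits directly on an atom that gains a bond. In the cyanomethyl member it is a methylene carrying a cyano group, attached to C7 through the methylene carbon. In the pentafluorophenyl member it is a benzene ring with fluorine on all five free positions, attached to C7 through a ring carbon.

Each product is a ring of five atoms running C7, S2, O8, C6, C5, with no formal charges and a cyano group on each of C5 and C6. C7 is now a ring carbon bearing S2, C5, the methyl group and the changed group, drawn with a defined configuration.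

Electronic energy and the gas phase apply to every barrier here; at 1.0 kcal/mol or less a gap counts as too close to call; either member's barrier starts from the separated molecules; no structure is optimised anew for either level: the geometries are those of B3LYP-D3(BJ)/def2-SVP.

At B3LYP-D3(BJ)/def2-SVP one finds a barrier of 10.3 kcal/mol for the cyanomethyl member and of 8.8 kcal/mol for the pentafluorophenyl member: the pentafluorophenyl member has the lower barrier, by 1.5 kcal/mol.

At ωB97M-V/def2-TZVP the calculation gives 19.3 kcal/mol for the cyanomethyl member and 18.1 kcal/mol for the pentafluorophenyl member: the pentafluorophenyl member has the lower barrier, by 1.2 kcal/mol.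

The barriers move by +9.0 kcal/mol for the cyanomethyl member and by +9.3 kcal/mol for the pentafluorophenyl member between B3LYP-D3(BJ)/def2-SVP and ωB97M-V/def2-TZVP: the gap (the pentafluorophenyl member's barrier less the cyanomethyl member's) goes from -1.5 kcal/mol to -1.2 kcal/mol and so moves by 0.3 kcal/mol.

For the 562 pairs counted in this class, which 457 reactions make up, 10.3 kcal/mol is the median size of a barrier's move and 0.5 kcal/mol that of a gap's; eight of ten gaps move by 1.1 kcal/mol or less; 276 of the pairs have a gap that is called at B3LYP-D3(BJ)/def2-SVP: at ωB97M-V/def2-TZVP the order is kept in 214 of these, turned round in none and too close to call in 62; this pair is among those counted.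

As for a further pair of this class, what the gap is at B3LYP-D3(BJ)/def2-SVP serves as the estimate at ωB97M-V/def2-TZVP, and eight of ten stay within 1.1 kcal/mol of that; a barrier by itself moves by 10.3 kcal/mol in the median, at least twice as far as a gap (0.5 kcal/mol); none of these numbers says how accurate either level is.

For this pair the gap's move is 0.3 kcal/mol: within the 1.1 kcal/mol that covers eight cases of ten; and the order stands: the lower barrier is the pentafluorophenyl member's at B3LYP-D3(BJ)/def2-SVP and at ωB97M-V/def2-TZVP.

How often such an estimate holds was counted on some computed cases of the class; for further cases it may hold less often.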